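The forecaster saw the structures, the bonds that change, the level and the medium, and it saw no number of the calculation. The drawing runs `O[CH2:3][O:5][CH3:6]>>O[CH:3]=[O:5].[CH4:6]`. In the reactant `[CH3:6][O:5][CH2:3]O`, C3 bears a hydroxyl group, H3 and O5, and O5 is joined to the methyl carbon C6. On the product side stand `[O:5]=[CH:3]O` and `[CH4:6]`. In this step the C3-H3 and C6-O5 bonds break, the C6-H3 bond forms, and C3-O5 rises to a double bond. The reacting atoms C3, H3, C6 and O5 form a ring of four atoms at the transition state.

From these structures the forecaster reasoned that H3 would migrate to C6 as a hydride-like fragment. It reasoned that the ring of four atoms would force the hydrogen transfer into a bent arrangement with poor overlap. The forecaster expected no help from the methyl carbon C6, which it judged unactivated. The hydroxyl group on C3 should donate lone-pair density into the developing carbonyl, and that donation was thought to lower the barrier only in part. The forecaster concluded that the barrier would reflect the cost of the bent transfer, somewhat reduced by the hydroxyl donor. The forecaster pictured H3 roughly midway between the two carbons. It expected the breaking C3-H3 bond to be clearly stretched, and it expected the forming C6-H3 bond to be still longer. The forecaster assumed a reaction close to thermoneutral with all bond changes partially advanced, and it concluded that the transition state would be central.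

For the energies, the level is ωB97M-V/def2-TZVP//B3LYP-D3(BJ)/def2-SVP in the gas phase and the energies are given in electronic energy, unless something else is named; a barrier is counted from the minimum at the reactant end of the path. The path runs in one stage, and the calculation gives a 98.1 kcal/mol barrier in electronic energy above the minimum at the reactant end of the path at ωB97M-V/def2-TZVP//B3LYP-D3(BJ)/def2-SVP in the gas phase. The blind forecast of 75.0 kcal/mol for the barrier in electronic energy above the minimum at the reactant end of the path at ωB97M-V/def2-TZVP//B3LYP-D3(BJ)/def2-SVP in the gas phase lies 23.1 kcal/mol under the calculated value. The overall step comes out with a -20.7 kcal/mol reaction energy in electronic energy between the minima at the two ends of the path at ωB97M-V/def2-TZVP//B3LYP-D3(BJ)/def2-SVP in the gas phase. At this level the step is more exothermic than the nearly thermoneutral reaction that the forecaster assumed.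

The saddle point has a single imaginary frequency of 1696i cm-1. Of the stretching of the three forming and breaking bonds in the imaginary mode, C6-H3 makes up 68%, and of the stretching of the three forming and breaking bonds in the imaginary mode, C3-H3 makes up 30%.

Now the geometry, beginning at the carbon that H3 leaves. The computed path starts with a C3-H3 distance of 1.12 Å at the reactant end of the path, and the saddle point has a C3-H3 distance of 1.25 Å at the transition state. The forecast of 1.35 Å for C3-H3 is 0.10 Å longer than the calculated value and counts as a hit. On the receiving side, the path ends with a C6-H3 distance of 1.10 Å at the product end of the path, and the saddle point has a C6-H3 distance of 1.70 Å at the transition state. The forecast of 1.45 Å for C6-H3 is 0.25 Å shorter than the calculated value. The carbon-oxygen bond to the methyl group spans a C6-O5 distance of 1.40 Å at the reactant end of the path and then a C6-O5 distance of 2.18 Å at the transition state.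

For the electronic structure, bond orders are Wiberg bond orders in the IAO basis and charges are IAO charges, at B3LYP-D3(BJ)/def2-SVP. The saddle point carries a C6-H3 bond order of 0.23 at the transition state, a C3-H3 bond order of 0.62 and a C6-O5 bond order of 0.40. Alongside them stands a C3-O5 bond order of 1.23. Among the charges are -0.39 e on O5 at the reactant end of the path and -0.58 e on O5 at the transition state. The migrating hydrogen comes next, with 0.08 e on H3 at the reactant end of the path and 0.03 e on H3 at the transition state.

The progress of each bond can now be read in turn. C6-H3 has made 23% of its change in bond order. C3-H3 has made 33% of its change in bond order. C6-O5 has made 60% of its change in bond order. The three forming and breaking bonds have made 39% of their change in bond order on average. The blind forecast that the transition state would be central does not hold: this is an early transition state.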